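How high is the barrier for this rearrangement, and how far have the bonds come at its transition state?

Start with what the forecaster had. To the forecaster the structures, the changing bonds, the level and the medium were visible. To the forecaster every number of the calculation was hidden.

The step on the page is `CN(C)[C:4]([O:5][C@@H:7](C(=O)C(F)(F)F)[CH:6]=[CH2:9])=[CH2:1]>>CN(C)[C:4](=[O:5])[CH2:1][CH2:9]/[CH:6]=[CH:7]/C(=O)C(F)(F)F`. Read the left side slowly. C4 carries the dimethylamino group, the methylene end C1 and O5. O5 is joined to C7, and C7 carries the trifluoroacetyl group and the vinyl group made of C6 and C9. C1-C9 forms and O5-C7 breaks. C4-O5 rises to a double bond, and so does C7-C6. C1-C4 drops to a single bond, and so does C6-C9. The reacting atoms C1, C4, O5, C7, C6 and C9 form a ring of six atoms. The shape in question is a boat, with those atoms lying roughly as in the boat form of cyclohexane. It is also s-cis, with the oxygen of the non-reacting carbonyl group on C7 on the same side of its bond to C7 as the forming double bond C7-C6.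

The step drawn here, read from left to right, is a Claisen-type [3,3]-sigmatropic rearrangement of an allyl vinyl or allyl aryl ether, sulfide or amine.

The forecaster reasoned that the nitrogen lone pair would polarise the C1-C4 double bond and give the transition state ionic character. It argued that O5-C7 would be stretched a good way while C1-C9 would still be long. The forecaster argued that the trifluoroacetyl group on C7 would withdraw electrons from the carbon losing O5, which should push the barrier up. It thought that the conjugation gained by the new C7-C6 double bond would partly offset this. The forecaster assumed that the boat and the s-cis arrangement would add to the barrier. The forecaster guessed a figure for the barrier and a length for each of C1-C9 and O5-C7. It judged that the transition state would be central.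

What does the calculation give, then? The level is B3LYP-D3(BJ)/def2-TZVP//B3LYP-D3(BJ)/def2-SVP in the gas phase, the energies are given in electronic energy and a barrier is counted from the reactant at its lowest located minimum, unless something else is named. The whole step has a reaction energy that comes to -42.1 kcal/mol between the reactant and the product, each at its lowest located minimum, in electronic energy at B3LYP-D3(BJ)/def2-TZVP//B3LYP-D3(BJ)/def2-SVP in the gas phase. The climb to the saddle point comes out as a barrier of 14.4 kcal/mol above the reactant at its lowest located minimum, in electronic energy at B3LYP-D3(BJ)/def2-TZVP//B3LYP-D3(BJ)/def2-SVP in the gas phase. The blind forecast of 27.0 kcal/mol for the barrier in electronic energy above the reactant at its lowest located minimum at B3LYP-D3(BJ)/def2-TZVP//B3LYP-D3(BJ)/def2-SVP in the gas phase lies 12.6 kcal/mol over the calculated value.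

Now the geometry. Set beside C1-C9 at 1.54 Å at the product end of the path, the saddle point shows C1-C9 at 2.71 Å at the transition state. The forecast of 2.45 Å for C1-C9 is 0.26 Å shorter than the calculated value. The breaking bond opens with O5-C7 at 1.45 Å at the reactant end of the path and shows O5-C7 at 1.88 Å at the transition state. The forecast of 2.05 Å for O5-C7 is 0.17 Å longer than the calculated value.

The path runs in one stage, through a saddle point with a single imaginary frequency of 378i cm-1. Of the stretching of the two forming and breaking bonds in the imaginary mode, O5-C7 makes up 73%.

Next, the electrons in those bonds. The bond orders are of Wiberg's kind, in the IAO basis and the charges are IAO charges, at B3LYP-D3(BJ)/def2-SVP. The optimised structure has C1-C9 with a bond order of 0.19 at the transition state and O5-C7 with a bond order of 0.46. Around the ring it has C4-O5 with a bond order of 1.23 and C7-C6 with a bond order of 1.25. It also has C1-C4 with a bond order of 1.47 and C6-C9 with a bond order of 1.67. C1-C9 has made 18% of its change in bond order, and O5-C7 has made 49% of its change in bond order. The two forming and breaking bonds have made 34% of their change in bond order on average. The blind forecast that the transition state would be central does not hold: the saddle point is early. On the same geometries the more reliable ωB97M-V/def2-TZVP gives this step a barrier of 23.3 kcal/mol.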